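Read off the drawing first, in `C[C:7](=[C:5]=N)[CH:4]=[O:1]>>[H]/N=[C:5]1/[CH:4]2[O:1][C:7]12C`: C7 carries a methyl group and sits between C4 and C5, C4 is the carbon of an aldehyde group with O1 as its oxygen, and C5 is the central carbon of a cumulated chain that runs from C7 to a nitrogen bearing hydrogen. A class here gathers steps in which the same bonds change; in this step a carbon-carbon bond forms, a carbon-oxygen bond forms, a carbon-carbon double bond becomes a single bond and a carbon-oxygen double bond becomes a single bond; its fellow members are steps that start from one molecule, from a public data set, recomputed here. Membership goes by the changing bonds and by which of them share an atom, not by what else the molecule bears; the largest member has 9 non-hydrogen atoms.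

The reactant is an open chain, O1, C4, C7, C5 and then the nitrogen, with the methyl group as its one branch. Two bonds form. C4-C5 is a new bond, from the aldehyde carbon to the central carbon of the cumulated chain. C7-O1 is a new bond too, from the aldehyde oxygen to the carbon with the methyl group. C7-C5 drops to a single bond, and C4-O1 drops to a single bond. At the saddle point the reacting atoms C4, C5, C7 and O1 form a ring of four atoms.

The product is bicyclic: two three-membered rings fused along one carbon-carbon bond, an all-carbon ring of C4, C5 and C7 and an epoxide of C4, C7 and O1. C5 is now an imine carbon, its double bond to nitrogen outside the rings, C4 bears its hydrogen, and C7 is a quaternary carbon bearing the methyl group.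

Measured from the minimum at the reactant end of the path, the two barriers share one level, B3LYP-D3(BJ)/def2-SVP in the gas phase, which also gave geometries and harmonic frequencies; in this class one molecule passes through the saddle point. The energy that vibrations keep at absolute zero, the zero-point energy, differs between starting point and saddle point: that difference is added to the electronic barrier. This step's barrier goes from 87.1 kcal/mol in electronic energy to 85.6 kcal/mol with zero-point energy: by -1.5 kcal/mol. Four in five of 107 counted steps of the class show a correction from -2.5 kcal/mol to -1.0 kcal/mol, median -1.6 kcal/mol; this step's correction lies inside that range. An estimate for a further step of the class: its electronic barrier with 1.6 kcal/mol taken off, give or take 0.9 kcal/mol; at least four counted steps in five bear that out. The rule's answer for this step is 85.5 kcal/mol, the calculated barrier 85.6 kcal/mol; they part by 0.1 kcal/mol: inside the margin.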